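`[CH:1]#[CH:8].COC(=O)c1ccc([S:3][OH:9])cc1`

Straight off the drawing, S3 carries a benzene ring and O9, O9 carries H9, and para to S3 on the ring stands a methyl ester group; C1 and C8 each carry one hydrogen and nothing else besides each other. The step as drawn: `[CH:1]#[CH:8].COC(=O)c1ccc([S:3][OH:9])cc1>>COC(=O)c1ccc([S@:3]([CH:8]=[CH2:1])=[O:9])cc1`. As drawn, from left to right, this step is a syn addition of a sulfenic acid to an alkyne over five centres, giving the vinyl sulfoxide. On the left stand two molecules: the bare alkyne, C1 and C8 joined by a triple bond, and the aryl sulfenic acid with its two-coordinate sulfur. On the right stands one molecule, the vinyl sulfoxide. Its S3 has three bonded partners, the ring, C8 and O9, and the drawing gives that sulfur a defined configuration. C8 now bears S3 and its one hydrogen. C1 has become a methylene end, with its own hydrogen and the former H9. C8-S3 is a new bond, and C1-H9 is a new bond. O9-H9 breaks: H9 passes from O9 to C1, and O9 is left with no hydrogen. C1-C8 is drawn double on the right. The sulfur-oxygen link, drawn single in the acid, is drawn double in the sulfoxide. Both levels are run on one set of geometries, from B3LYP-D3(BJ)/def2-SVP; by reaction energy is meant the difference between the separate, relaxed molecules of the two sides; the comparison is of electronic energies in the gas phase. At B3LYP-D3(BJ)/def2-SVP this step's reaction energy is -25.2 kcal/mol; at ωB97M-V/def2-TZVP it is -29.8 kcal/mol; that is a shift of -4.6 kcal/mol. For this class (289 counted steps), the median shift is -4.4 kcal/mol, with eight of ten between -5.1 kcal/mol and -2.8 kcal/mol; this step is among those counted and lies inside that span. Given a further step of the class, the reaction energy at ωB97M-V/def2-TZVP is estimated as the one at B3LYP-D3(BJ)/def2-SVP less 4.4 kcal/mol; 1.6 kcal/mol is the margin, that span's farthest reach from its median; it is the shift's spread that the margin measures: how near either level comes to the true value is another matter. Applied to this step, the rule turns -25.2 kcal/mol into -29.6 kcal/mol (less 4.4 kcal/mol), where ωB97M-V/def2-TZVP gives -29.8 kcal/mol; the two values lie 0.2 kcal/mol apart, inside the margin.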